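Start with the groups, straight from the drawing: `C[C:5]1=[CH:8][CH2:7][C:10](c2ccc(Br)cc2)=[CH:3][CH2:6]1>>C[c:5]1[cH:8][cH:7][c:10](-c2ccc(Br)cc2)[cH:3][cH:6]1.[H][H]`. The ring of the reactant has six carbons, and C7 and C6 are its two methylene carbons, each carrying two hydrogens. They stand opposite each other across the ring. H7 is one of the hydrogens on C7, and H6 is one of the hydrogens on C6. C7 is bonded on one side to C10, which bears the bromophenyl group, and on the other side to C8, which bears only a hydrogen. C6 is bonded on one side to C5, which bears the methyl group, and on the other side to C3, which bears only a hydrogen. So each methylene carbon has one substituted neighbour and one plain neighbour, and neither carries any group of its own beyond its hydrogens. The methyl group and the bromophenyl group also stand opposite each other, on C5 and C10. The bromine sits on the second ring, at the carbon opposite the link to C10.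

As drawn, from left to right, this step is a loss of dihydrogen from a cyclohexa-1,4-diene to an arene.

The account of the bonds is short. H7-C7 breaks and C6-H6 breaks, so two bonds to hydrogen are lost, one from each methylene carbon. H7-H6 forms, and it is the one new bond of the step, joining two hydrogens that start on different carbons. The second hydrogen on C7 stays there, and so does the second hydrogen on C6. In the ring, C7-C8, C7-C10, C5-C6 and C6-C3 are drawn as single bonds in the reactant, and each gains double-bond character in the arene. C8-C5 and C3-C10 are drawn as double bonds on the left and are ring bonds of the arene on the right. The methyl group stays on C5 and the bromophenyl group stays on C10. The product side holds two molecules, the arene `Cc1ccc(-c2ccc(Br)cc2)cc1` and dihydrogen `[H][H]`. How far have the three bonds that form and break come at the saddle point?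

At B3LYP-D3(BJ)/def2-SVP in the gas phase: electronic energies, counted from the minimum at the reactant end of the path; a bond's progress is the share made of its change in Wiberg bond order between the path's two ends. 46.4 kcal/mol is the barrier, -1.7 kcal/mol the reaction energy. At the saddle point H7-H6 measures 1.03 Å (bond order 0.43), H7-C7 measures 1.50 Å (bond order 0.46) and C6-H6 measures 1.51 Å (bond order 0.46). At the saddle point the three forming and breaking bonds have come 48% of their way on the mean; its class, 45 steps computed alike, has a median of 47%, with eight of ten from 46% to 48%: this step lies at the upper edge of that span, within a point of its end. Halved at the median of their reaction energies, -3.4 kcal/mol, these steps show a median of 46% at the saddle points of the more downhill half and of 48% in the other half: in this class the bonds have come less far at the saddle points of the more downhill steps; this step is of the less downhill half. From class to class: of the 87 classes computed alike, the third whose median reaction energies are the most downhill (-107.9 kcal/mol to -31.5 kcal/mol) has its classes' saddle points at a median of 27%, the middle third 39%, the third at the uphill end (-9.5 kcal/mol to +39.7 kcal/mol) 51%; this step's class, at -3.4 kcal/mol, is of the last third; for related steps textbooks know this direction, the more downhill the earlier the saddle point, as the Hammond postulate. Within one point of the median of this step's class: there lie eight of ten or more of its steps, and so much a next step of the class has to allow for; less far the more downhill that next step is.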